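Which bonds are made and which are lost, and between which atoms, in the step `C1C[N+:9]([O-:5])=[CH:1]C1.CN(C)C(=O)[C:2]#[N:6]>>CN(C)C(=O)[C:2]1=[N:6][C@@H:1]2CCC[N:9]2[O:5]1`?

The ring in which the bonds change has five atoms: C1, N9 and O5 from one molecule, C2 and N6 from the other. As drawn, from left to right, this step is a 1,3-dipolar cycloaddition of a nitrone to a cyano group.

The nitrone `[O-:5][N+:9]1=[CH:1]CCC1` is a cyclic molecule, a five-membered ring with three methylene groups. A double bond joins C1 to N9 in that ring. C1 bears one hydrogen, N9 bears a formal positive charge, and O5, attached to N9 alone, bears a formal negative charge. Its partner `CN(C)C(=O)[C:2]#[N:6]` is an open-chain molecule with no formal charges. A triple bond joins C2 to N6, N6 is a terminal atom, and C2 carries the dimethylamide group.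

The product side holds one molecule, `CN(C)C(=O)[C:2]1=[N:6][C@@H:1]2CCC[N:9]2[O:5]1`, in which two five-membered rings share C1 and N9. Two new bonds appear: C1-N6 forms and O5-C2 forms. As drawn, no bond is lost outright: C1-N9 drops to a single bond, and N6-C2 is drawn double where it was triple. C1 is a stereocentre in the product, drawn with a defined configuration. N9 and O5 carry no formal charge there.

Both reaction energies are differences between the separate, relaxed molecules of the two sides, product side less reactant side; throughout this class two molecules become one; a single level serves throughout, B3LYP-D3(BJ)/def2-SVP in the gas phase, for geometries and harmonic frequencies too; free energies are for ideal gases at 298.15 K, each species at 1 atm; the entropy term of a correction is minus that temperature times the change of entropy, so a loss of entropy gives it a plus sign. This step's reaction energy is -27.0 kcal/mol in electronic energy and -10.6 kcal/mol in free energy: a correction of +16.4 kcal/mol. One molecule is left where two moved and turned freely, their lost motion now vibration: the entropy term alone comes to +13.8 kcal/mol; zero-point energy and thermal enthalpy make up the other +2.6 kcal/mol of the correction. For the 30,148 computed steps of whatever class in which two molecules become one, the largest with 28 non-hydrogen atoms, +18.1 kcal/mol is the median correction, and from +16.0 kcal/mol to +19.8 kcal/mol lie four in five; for a step whose class is not counted, that gives the rule by the count of molecules: electronic reaction energy plus 18.1 kcal/mol, margin 2.1 kcal/mol. That margin comes from the classes counted, most of them cycloadditions, and does not hold for every class: many steps that join two molecules add only about 15 kcal/mol. In this one class 69 steps are counted: median correction +16.5 kcal/mol, four fifths of them between +15.8 kcal/mol and +17.2 kcal/mol; this step's own correction lies inside that range. On a further step of the class the estimate of the reaction energy in free energy is its electronic reaction energy plus 16.5 kcal/mol, with a margin of 0.7 kcal/mol, which is that range's greatest distance from the median and holds at least four in five of the counted corrections; it is the correction's spread that the margin measures: how accurate the reaction energy is at this level is another matter. Worked on this step, the rule by the count of molecules gives -8.9 kcal/mol; the calculation has -10.6 kcal/mol; the two lie 1.7 kcal/mol apart, inside the count's margin of 2.1 kcal/mol. The class's rule on this step: -27.0 kcal/mol plus 16.5 kcal/mol gives -10.5 kcal/mol, which lies 0.1 kcal/mol from the computed -10.6 kcal/mol, inside the class's margin of 0.7 kcal/mol; of the two the class's rule lands nearer.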